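Notes to self, starting from the drawing of the cyanomethyl member: `C/[N:5]=[CH:7]/[C:6](CC#N)=[CH:3]\[O:9][SiH:4](C)C>>C[N:5](/[CH:7]=[C:6](/CC#N)[CH:3]=[O:9])[SiH:4](C)C`. Silicon, labelled Si4, sits on O9 and carries two methyl groups and a hydrogen. N5 carries a methyl group and is drawn double to C7. The chain between the two heteroatoms runs O9-C3-C6-C7-N5. The partner with the methyl group is `C/[N:5]=[CH:7]/[C:6](C)=[CH:3]\[O:9][SiH:4](C)C`, and the one thing that differs is the group on C6, the middle carbon of the chain. C6 is bonded to neither O9, N5 nor Si4, and two bonds separate it from each heteroatom.

Reading the drawn product, N5-Si4 forms and O9-Si4 breaks. C7-C6 rises to a double bond, C3-O9 rises to a double bond, N5-C7 drops to a single bond and C6-C3 drops to a single bond.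

From these structures the forecaster reasoned that the methyl group would be weakly donating and that the cyanomethyl group would withdraw inductively through its cyano group. Withdrawal at C6 should leave N5 a slightly poorer partner for silicon, and that would raise the barrier. The same withdrawal should also stabilise the partial negative charge along O9-C3-C6, and that would lower the barrier. The forecaster expected the two effects to largely cancel. The saturated carbon beside C6 should dampen whatever remained. The forecaster concluded that the two barriers would be essentially the same and that the cyanomethyl member would have very slightly the lower one.

Energies are given in electronic energy at ωB97M-V/def2-TZVP//B3LYP-D3(BJ)/def2-SVP in the gas phase, unless something else is named, and a barrier is counted from the reactant at its lowest located minimum. The barriers themselves: the blind forecast that the two barriers would come out about the same does not hold: the barrier in electronic energy above the reactant at its lowest located minimum at ωB97M-V/def2-TZVP//B3LYP-D3(BJ)/def2-SVP in the gas phase for the cyanomethyl member, 9.6 kcal/mol, is higher than that for the methyl member, 7.5 kcal/mol. The blind forecast of 0.6 kcal/mol for the gap between the two barriers in electronic energy above the reactant at its lowest located minimum at ωB97M-V/def2-TZVP//B3LYP-D3(BJ)/def2-SVP in the gas phase came out 1.5 kcal/mol too small. As a single difference, the barrier in electronic energy above the reactant at its lowest located minimum at ωB97M-V/def2-TZVP//B3LYP-D3(BJ)/def2-SVP in the gas phase of the cyanomethyl member lies 2.1 kcal/mol above that of the methyl member.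

Now each transition state. Bond orders are Wiberg bond orders in the IAO basis, at B3LYP-D3(BJ)/def2-SVP. The bonds to ask about are N5-Si4 and O9-Si4, at the two ends of the chain. The two members are about the same in the N5-Si4 distance, the O9-Si4 distance, the mean share of their change in bond order that the two forming and breaking bonds have made and the synchronicity, all at the transition state. Within each structure, at the transition state of the cyanomethyl member, O9-Si4 is less advanced than N5-Si4, and at the transition state of the methyl member, O9-Si4 is less advanced than N5-Si4. Along the path, the transition state is central in both members.

Where the step ends: the reaction energy in electronic energy between the separate, relaxed molecules of the two sides at ωB97M-V/def2-TZVP//B3LYP-D3(BJ)/def2-SVP in the gas phase for the methyl member, 4.4 kcal/mol, and that for the cyanomethyl member, 5.0 kcal/mol, are about the same.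

One further pair of barriers to note down: the barrier in electronic energy above the reactant at its lowest located minimum at B3LYP-D3(BJ)/def2-SVP in the gas phase for the methyl member, 4.8 kcal/mol, is lower than that for the cyanomethyl member, 7.2 kcal/mol.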